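Begin at the reactant end of the path, before any bond has started to change, and put both partners and the product on the board: `C/[CH:3]=[S+:8]/[O-:7].CC(C)(C)C(=O)[CH:5]=[CH2:9]>>CC(C)(C)C(=O)[C@H:5]1[C@@H:3](C)[S:8][O:7][CH2:9]1`. As drawn, from left to right, this step is a 1,3-dipolar cycloaddition of a sulfine (a thiocarbonyl oxide) to an alkene.

What does the sulfine bring? Its three reacting atoms run in a chain: C3, S8, O7. C3 carries one hydrogen and a methyl group and is doubly bonded to S8. S8 is drawn with a formal positive charge, and O7, singly bonded to S8, is drawn with a formal negative charge.

And the alkene? C5 and C9 are joined by a double bond. C9 is a bare methylene end, with two hydrogens and no other group. C5 carries one hydrogen and the carbonyl carbon of a ketone group, and that carbonyl carbon bears a tert-butyl group on its other side. The reacting carbon C5 therefore sits directly next to the carbonyl group.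

Now, which bonds have to change? You can read two new bonds off the labels. C3-C5 forms between the carbon end of the sulfine and the alkene carbon that carries the ketone group. O7-C9 forms between the oxygen end of the sulfine and the methylene end of the alkene. C3-S8 drops to a single bond. C5-C9 drops to a single bond. S8-O7 is drawn as a single bond on both sides of the arrow. No bond breaks, and every atom joined in a partner stays joined in the product.

What stands at the product end of the path? Count round the ring: C5, C3, S8, O7, C9, then back to C5, which makes five ring atoms, with sulfur and oxygen as neighbours. The formal charges on S8 and O7 are gone. C3 keeps its methyl group and C5 keeps its ketone group, and these two carbons are now neighbours in the ring. Both are drawn as stereocentres.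

Between the two ends lies the saddle point. There the reacting atoms form a ring of five atoms, and the calculation has this transition state endo, with the ketone's carbonyl group s-cis to the C5-C9 double bond. Where on the path does it stand?

How far a bond has come means the share that it has made of its change in Wiberg bond order between the path's two ends; energies are electronic, at B3LYP-D3(BJ)/def2-SVP, in the gas phase, counted from the complex of the two partners. The barrier comes to 11.3 kcal/mol, the reaction energy to -34.4 kcal/mol. The saddle point has C3-C5 at 2.44 Å (bond order 0.28) and O7-C9 at 1.89 Å (bond order 0.48). At the saddle point the two forming bonds have come 38% of their way on the mean; its class, 299 steps computed alike, has a median of 37%, with eight of ten from 33% to 39%: this step lies at the upper edge of that span, within a point of its end. Up to a reaction energy of -30.6 kcal/mol, their median, these steps make up the more downhill half, with saddle points at a median of 36%; the other half at 38%: in this class the bonds have come less far at the saddle points of the more downhill steps; this step is of the more downhill half. Three classes computed alike, in the order of their median reaction energies, each with that median and with the median of how far the bonds have come at its saddle points: a retro-Diels-Alder loss of dinitrogen from the bicyclic adduct of an azine and an alkene, 196 steps: -35.2 kcal/mol, 39%; this step's class, 299 steps: -30.6 kcal/mol, 37%; a 1,3-dipolar cycloaddition of nitrous oxide to an alkene, 71 steps: +0.9 kcal/mol, 42%. On a next step of this step's class allow for 4 points to either side of the class's median: eight of ten or more of its steps lie within that; less far the more downhill that next step is. A basis as small as def2-SVP describes oxidised sulfur poorly. On the same geometries the more reliable ωB97M-V/def2-TZVP gives this step a barrier of 19.6 kcal/mol and a reaction energy of -29.2 kcal/mol. At ωB97M-V/def2-TZVP the median reaction energy for this step's class would be about -27 kcal/mol in place of -30.6 kcal/mol. At ωB97M-V/def2-TZVP the median reaction energy for the 1,3-dipolar cycloaddition of nitrous oxide to an alkene would be about -5 kcal/mol in place of +0.9 kcal/mol, so over half of the steps counted for it are downhill, not uphill.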